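`O=c1o[cH:4][cH:7][cH:3][c:9]1Cl.c1coc([C:5]#[CH:1])n1>>O=C1O[C@H:4]2[CH:7]=[CH:3][C@:9]1(Cl)[C:5](c1ncco1)=[CH:1]2`

`O=c1o[cH:4][cH:7][cH:3][c:9]1Cl.[CH:5]#[CH:1]>>O=C1O[C@@H:4]2[CH:7]=[CH:3][C@@:9]1(Cl)[CH:5]=[CH:1]2`

As drawn, from left to right, either reaction is a Diels-Alder reaction of a 2-pyrone with an alkyne.

Both the oxazol-2-yl member and the hydrogen member start from the same diene: a six-membered pyrone ring holding a ring oxygen and a carbonyl carbon next to it. The four diene carbons run C9, C3, C7, C4. C9 carries the chlorine and is bonded to the carbonyl carbon, while C4 carries a hydrogen and is bonded to the ring oxygen. The partner in each case is an alkyne with the carbons C5 and C1. In both members two bonds form, C9-C5 and C4-C1, and no bond is drawn as breaking. C9-C3 and C7-C4 drop to single bonds, and C3-C7 rises to a double bond. C5-C1, a triple bond in the alkyne, is a double bond in the product.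

The one change is the group on C5. In the oxazol-2-yl member, C5 carries an oxazole ring, joined through the ring carbon that lies between its oxygen and nitrogen. In the hydrogen member, C5 carries a hydrogen, and the alkyne is acetylene. Either way, the group stands directly on a reacting atom, and C1 carries a hydrogen in both. Each product is a bridged bicycle with C4 and C9 as bridgeheads, linked by the C3-C7 double bond, the C5-C1 double bond and the ester bridge. In the oxazol-2-yl product, the oxazole ring stands on the carbon next to the chlorine-bearing bridgehead.

Each structure is the one optimised at B3LYP-D3(BJ)/def2-SVP, whatever the level of its energy; the zero of both barriers is the separated molecules; electronic energy and the gas phase apply to every barrier here; which barrier is the lower is said only for gaps over 1.0 kcal/mol.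

At B3LYP-D3(BJ)/def2-SVP the barrier is 14.9 kcal/mol for the oxazol-2-yl member and 17.9 kcal/mol for the hydrogen member: the two lie 3.0 kcal/mol apart, and the oxazol-2-yl member has the lower barrier.

The oxazol-2-yl member's barrier stands at 22.1 kcal/mol and the hydrogen member's at 21.9 kcal/mol at ωB97M-V/def2-TZVP, a gap of 0.2 kcal/mol: too close to call.

With the change of level the oxazol-2-yl member's barrier moves by +7.2 kcal/mol and the hydrogen member's by +4.0 kcal/mol; the hydrogen member's barrier less the oxazol-2-yl member's makes a gap of +3.0 kcal/mol before the change and of -0.2 kcal/mol after, a move of 3.2 kcal/mol.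

Among 533 counted pairs that 315 reactions of the class form, a gap moves by 0.6 kcal/mol in the median where a barrier moves by 4.6 kcal/mol (sizes alone), and by 1.4 kcal/mol or less in eight pairs of ten; 344 of the pairs have a gap that is called at B3LYP-D3(BJ)/def2-SVP: at ωB97M-V/def2-TZVP the order is kept in 251 of these, turned round in 14 and too close to call in 79; this pair is one of those counted.

Where a further pair of the class comes in, the gap at ωB97M-V/def2-TZVP is estimated as the gap at B3LYP-D3(BJ)/def2-SVP, plus or minus 1.4 kcal/mol in eight cases of ten; a barrier by itself moves by 4.6 kcal/mol in the median, at least twice as far as a gap (0.6 kcal/mol); how true either level is lies outside these numbers.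

Here the gap moves by 3.2 kcal/mol, which is beyond the allowance of 1.4 kcal/mol; the order of the two is called at B3LYP-D3(BJ)/def2-SVP and too close to call at ωB97M-V/def2-TZVP.

How often such an estimate holds was counted on some computed cases of the class; for further cases it may hold less often.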